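`Fc1ccc([C:5]#[N+:3][O-:9])cc1.C[C:2](Br)=[CH2:1]`

The case discussed here turns on one position: the group on C2 of the alkene partner, tried as bromo, chloro, trifluoromethyl, methyl, fluoro and formyl. The other partner stays the same throughout. It is the nitrile oxide `[O-:9][N+:3]#[C:5]c1ccc(F)cc1`, in which a para-fluorophenyl ring is joined to C5, C5 is bonded to N3, and N3 is bonded to O9.

All six members share one kind of step, written for the bromo member as `Fc1ccc([C:5]#[N+:3][O-:9])cc1.C[C:2](Br)=[CH2:1]>>C[C@:2]1(Br)[C:5](c2ccc(F)cc2)=[N:3][O:9][CH2:1]1`. Two bonds form: C5-C2 and O9-C1. In the same step C2-C1 drops to a single bond, and the triple bond C5-N3 of the reactant is drawn as a double bond in the product. At the transition state of every member the reacting atoms C5, N3, O9, C1 and C2 form a ring of five atoms.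

The varied group sits directly on a reacting atom, C2, the carbon that takes the new bond to C5. C1, the methylene end of the alkene, carries no varied group and takes the new bond to O9. Every alkene in the series also has a methyl group on C2, and that group stays unchanged from member to member.

The drawn partners fall into two sets of three. One set attaches a halogen atom directly to C2: bromo `[CH2:1]=[C:2](C)Br`, chloro `[CH2:1]=[C:2](C)Cl` and fluoro `[CH2:1]=[C:2](C)F`. The other set attaches a carbon atom there: trifluoromethyl `[CH2:1]=[C:2](C)C(F)(F)F`, methyl `[CH2:1]=[C:2](C)C` and formyl `[CH2:1]=[C:2](C)C=O`. Within this second set the attached carbon bears three fluorine atoms, three hydrogen atoms, or a double bond to oxygen. In the product C2 carries the methyl group, the varied group, C5 and C1. The transition state of the formyl member is s-trans.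

The drawings leave the energies open. How high is the climb to the transition state for each group? How wide is the spread across the six? And which other quantity changes from member to member along with that climb?

The level is ωB97M-V/def2-TZVP//B3LYP-D3(BJ)/def2-SVP in the gas phase and the energies are given in electronic energy, unless something else is named; a barrier is counted from the separated molecules. For bromine and chlorine on C2, the barrier in electronic energy above the separated molecules at ωB97M-V/def2-TZVP//B3LYP-D3(BJ)/def2-SVP in the gas phase for the bromo member, 16.4 kcal/mol, is lower than that for the chloro member, 17.8 kcal/mol. The pair of trifluoromethyl and methyl offers a second contrast, in which the barrier in electronic energy above the separated molecules at ωB97M-V/def2-TZVP//B3LYP-D3(BJ)/def2-SVP in the gas phase for the trifluoromethyl member, 14.4 kcal/mol, is lower than that for the methyl member, 17.2 kcal/mol. A third pairing puts fluoro beside formyl, and there the barrier in electronic energy above the separated molecules at ωB97M-V/def2-TZVP//B3LYP-D3(BJ)/def2-SVP in the gas phase for the formyl member, 11.8 kcal/mol, is lower than that for the fluoro member, 18.8 kcal/mol. Across all six, the calculation finds a range of 7.0 kcal/mol between the lowest and the highest value of the barrier in electronic energy above the separated molecules at ωB97M-V/def2-TZVP//B3LYP-D3(BJ)/def2-SVP in the gas phase in the series.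

The geometry of the saddle point is the next thing to ask about: how long are the two new bonds in each optimised structure? The halogens bromine and chlorine give C5-C2 at 2.22 Å and O9-C1 at 2.18 Å at the transition state of the bromo member, and C5-C2 at 2.22 Å and O9-C1 at 2.19 Å at the transition state of the chloro member. Two of the carbon-bound groups come next, with C5-C2 at 2.27 Å and O9-C1 at 2.15 Å at the transition state of the trifluoromethyl member, and C5-C2 at 2.23 Å and O9-C1 at 2.22 Å at the transition state of the methyl member. The remaining pair has C5-C2 at 2.19 Å and O9-C1 at 2.24 Å at the transition state of the fluoro member, and C5-C2 at 2.27 Å and O9-C1 at 2.08 Å at the transition state of the formyl member.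

Does the C5-C2 distance go along with the barrier?

Among the six members, in every pair that differs in both, the lower barrier in electronic energy above the separated molecules at ωB97M-V/def2-TZVP//B3LYP-D3(BJ)/def2-SVP in the gas phase goes with the longer C5-C2 distance at the transition state; in three further pairs the barrier differs though that distance does not.

The same question goes to O9-C1.

Among the six members, in every pair that differs in both, the lower barrier in electronic energy above the separated molecules at ωB97M-V/def2-TZVP//B3LYP-D3(BJ)/def2-SVP in the gas phase goes with the shorter O9-C1 distance at the transition state; in three further pairs the barrier differs though that distance does not.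

Now the energy of the whole step comes into view, from the separate reactants to the ring. From the calculation comes a reaction energy for the bromo member of -47.4 kcal/mol in electronic energy between the separate, relaxed molecules of the two sides at ωB97M-V/def2-TZVP//B3LYP-D3(BJ)/def2-SVP in the gas phase. Beside it stands a reaction energy for the chloro member of -46.6 kcal/mol in electronic energy between the separate, relaxed molecules of the two sides at ωB97M-V/def2-TZVP//B3LYP-D3(BJ)/def2-SVP in the gas phase. Next comes a reaction energy for the trifluoromethyl member of -45.4 kcal/mol in electronic energy between the separate, relaxed molecules of the two sides at ωB97M-V/def2-TZVP//B3LYP-D3(BJ)/def2-SVP in the gas phase. The computed values continue with a reaction energy for the methyl member of -46.0 kcal/mol in electronic energy between the separate, relaxed molecules of the two sides at ωB97M-V/def2-TZVP//B3LYP-D3(BJ)/def2-SVP in the gas phase. Then there is a reaction energy for the fluoro member of -46.3 kcal/mol in electronic energy between the separate, relaxed molecules of the two sides at ωB97M-V/def2-TZVP//B3LYP-D3(BJ)/def2-SVP in the gas phase. The sixth value is a reaction energy for the formyl member of -43.5 kcal/mol in electronic energy between the separate, relaxed molecules of the two sides at ωB97M-V/def2-TZVP//B3LYP-D3(BJ)/def2-SVP in the gas phase.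

Does the reaction energy go along with the barrier?

Among the six members, in seven of the eight pairs that differ in both, the lower barrier in electronic energy above the separated molecules at ωB97M-V/def2-TZVP//B3LYP-D3(BJ)/def2-SVP in the gas phase goes with the higher reaction energy between the separate, relaxed molecules of the two sides, in the other one with the lower; in four further pairs the barrier differs though the reaction energy does not.

Bond orders offer a further view of the six saddle points. The bond orders are of Wiberg's kind, in the IAO basis, at B3LYP-D3(BJ)/def2-SVP. How far has each new bond come? C5-C2 has made 30% of its change in bond order at the transition state of the bromo member, and O9-C1 has made 30% of its change in bond order. Another halogen on C2 is fluorine. C5-C2 has made 32% of its change in bond order at the transition state of the fluoro member, and O9-C1 has made 28% of its change in bond order. A carbon-bound group with three fluorine atoms comes next. C5-C2 has made 29% of its change in bond order at the transition state of the trifluoromethyl member, and O9-C1 has made 31% of its change in bond order. At the transition state of the trifluoromethyl member, O9-C1 and C5-C2 are about equally far along. The formyl group, with its double bond to oxygen, is the remaining case taken up. C5-C2 has made 27% of its change in bond order at the transition state of the formyl member, and O9-C1 has made 36% of its change in bond order. Where does the saddle point stand on the path from reactants to product? The transition state is early in all six members.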